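`N#Cc1cccc([C:10]#[N+:8][N-:9][C:5]2=[C:6]([CH3:7])CCC2)c1`

A: H7-C7 has to break and H7-C10 has to form. The whole step is this: `N#Cc1cccc([C:10]#[N+:8][N-:9][C:5]2=[C:6]([CH3:7])CCC2)c1>>N#Cc1cccc(/[CH:10]=[N:8]/[N:9]=[C:5]2/CCC[C:6]2=[CH2:7])c1`.

B: What kind of step is that?

A: The step drawn here, read from left to right, is a [1,6] shift of hydrogen from a methyl group, cis to the dipole on the far carbon of the vinyl group, to the nitrile carbon of an N-vinyl nitrile imine, giving an azine. This shift is one of two rival steps of this nitrile imine, and this calculation does not show it to beat the other, ring closure to a 4H-pyrazole.

B: Walk me through the left side. Where does H7 sit?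

A: H7 is on C7, the methyl carbon attached to C6. C6 is double bonded to C5, and C5 carries N9. N9 bears the formal negative charge, N8 bears the formal positive charge, and N8 is triple bonded to C10. C10 is attached to a benzene ring with a cyano group in the meta position.

B: And the right side?

A: The former H7 stands on C10. C10 is double bonded to N8, N9 is double bonded to C5, and C6 is double bonded to C7, a methylene end on the ring. Both formal charges are gone. The carbon ring has five members on both sides, and the cyano group is untouched.

B: So the drawing changes other bonds as well?

A: Yes. C7-C6 rises to a double bond, C5-N9 rises to a double bond, and C6-C5 drops to a single bond. N8-C10 is triple on the left and double on the right.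

B: Which conventions carry the numbers?

A: For the energies, here the level is B3LYP-D3(BJ)/def2-SVP in the gas phase, energies are told in electronic energy and a barrier is measured from the minimum at the reactant end of the path, save where something else is named. For the bonds, bond orders are Wiberg bond orders in the IAO basis.

B: Give me H7-C7 and H7-C10 at a point on the path.

A: 5% of the way along the stretch of the path in which the bonds change, the electronic energy at B3LYP-D3(BJ)/def2-SVP in the gas phase lies 12.2 kcal/mol above the minimum at the reactant end of the path; H7-C10 measures 1.96 Å (bond order 0.06), H7-C7 measures 1.11 Å (0.89).

B: Where does the transition state lie?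

A: The transition state is reached at 49% of the stretch of the path in which the bonds change. The path runs in one stage.

B: How far have the bond changes come there?

A: Judged by how far the bond changes have come at the transition state, 47% on average (under 40% early, over 60% late), the transition state is central; the per cent of the stretch says where it lies on the way, which is another measure.

B: How high is the barrier?

A: The calculation gives a barrier of 22.4 kcal/mol at B3LYP-D3(BJ)/def2-SVP in the gas phase, in electronic energy, above the minimum at the reactant end of the path. Beside it stands a barrier of 23.1 kcal/mol at ωB97M-V/def2-TZVP//B3LYP-D3(BJ)/def2-SVP in the gas phase, in electronic energy, above the minimum at the reactant end of the path.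

B: Now look at H7-C7 and H7-C10 at that transition state.

A: 49% of the way along the stretch of the path in which the bonds change, the electronic energy at B3LYP-D3(BJ)/def2-SVP in the gas phase lies 22.4 kcal/mol above the minimum at the reactant end of the path; H7-C10 measures 1.38 Å (bond order 0.43), H7-C7 measures 1.35 Å (0.50). The point at 49% of that stretch is not the path's end: its energy stands 47.1 kcal/mol above the minimum at the product end of the path. The step has a reaction energy of -24.7 kcal/mol at B3LYP-D3(BJ)/def2-SVP in the gas phase, in electronic energy, between the minima at the two ends of the path. B3LYP-D3(BJ)/def2-SVP puts this step's reaction energy too high: on the same geometries ωB97M-V/def2-TZVP gives -31.9 kcal/mol.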